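`O=C1CC[N+:5](=[CH2:3])[N-:7]1.N#CC[CH:1]=[CH2:4]>>N#CC[C@@H:1]1[CH2:3][N:5]2CCC(=O)[N:7]2[CH2:4]1`

`O=C1CC[N+:5](=[CH2:3])[N-:7]1.C[CH:1]=[CH2:4]>>C[C@@H:1]1[CH2:3][N:5]2CCC(=O)[N:7]2[CH2:4]1`

The pair shown is made of two reactions of a single class: each time, from left to right as drawn, a 1,3-dipolar cycloaddition of an azomethine imine to an alkene.

The single change between the two structures lies on the alkene: the cyanomethyl member carries a cyanomethyl group on C1 where the methyl member carries a methyl group. On the left-hand side of each reaction stand two molecules. One is common to both reactions: a five-membered ring that holds a carbonyl group and the neighbouring nitrogen atoms N5 and N7, with the methylene carbon C3 double-bonded to N5, a formal positive charge on N5 and a formal negative charge on N7. The other is the alkene, its double bond lying between C1 and the terminal carbon C4. On the right-hand side of each reaction stands one neutral molecule, made of two five-membered rings fused along the bond between the two nitrogen atoms. The right-hand side has two bonds that the left-hand side lacks: C3-C1 and N7-C4. These close the new ring of C1, C3, N5, N7 and C4. C3-N5 drops to a single bond, C1-C4 drops to a single bond, and both formal charges are gone. On each side the changed group stands directly on C1, an atom whose bonds change; on the right-hand side C1 is the ring carbon between C3 and C4.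

Right-hand side less left-hand side, taken between the separate, relaxed molecules of the two sides: that is either member's reaction energy; the level B3LYP-D3(BJ)/def2-SVP and electronic energy are common to the four reaction energies; the same structures, those optimised in the gas phase, are used in both media; which member has the lower, that is the more negative, reaction energy is said only for differences above 1.0 kcal/mol. The cyanomethyl member's reaction energy in the gas phase amounts to -42.9 kcal/mol, the methyl member's to -42.2 kcal/mol: too close to call, the difference being 0.7 kcal/mol. In a conductor-like polarizable continuum model of acetonitrile the cyanomethyl member shows a reaction energy of -37.0 kcal/mol, the methyl member one of -35.9 kcal/mol; the cyanomethyl member's reaction energy is the lower of the two, by 1.1 kcal/mol. On paper, the methyl member's reaction forwards and the cyanomethyl member's backwards add up to an exchange, whose energy is the methyl member's reaction energy less the cyanomethyl member's. The shifts from the gas phase to the conductor-like model of acetonitrile are +5.9 kcal/mol (the cyanomethyl member) and +6.3 kcal/mol (the methyl member); that takes the difference from +0.7 kcal/mol to +1.1 kcal/mol: a change of 0.4 kcal/mol. In this class, where 288 pairs of 303 reactions are counted, the median shift of a reaction energy is 5.5 kcal/mol in size, the median change of a difference 0.8 kcal/mol; eight in ten differences change by 1.6 kcal/mol or less; 200 pairs can be ranked in the gas phase, and in the conductor-like model of acetonitrile the ranking is unchanged in 165, reversed in 3 and lost, as too close, in 32; this pair was itself counted for the class. For a pair of the class that was not counted, carry the difference in the gas phase over unchanged; eight times out of ten the difference in the conductor-like model of acetonitrile lies within 1.6 kcal/mol of that; in 165 of the 200 ranked pairs the lower member stays the same; for a single reaction energy the median shift is 5.5 kcal/mol: at least twice a difference's 0.8 kcal/mol; the counts compare one setting with the other and give no verdict on the continuum model. For this pair the rule is off by 0.4 kcal/mol, a miss within the 1.6 kcal/mol that covers eight pairs in ten; in the gas phase no lower member can be named, while in the conductor-like model of acetonitrile the cyanomethyl member lies lower.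

How often such an estimate holds was counted on some computed cases of the class; for further cases it may hold less often.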